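Student: How does this open chain close to a four-membered ring, and how high is the climb along the way?

Start with what the drawing shows. The reactant `N/[CH:5]=[CH:7]/[CH:9]=[CH:8]/O` is a chain of four carbon atoms, C5, C7, C9 and C8, with an amino group on C5 at one end and a hydroxy group on C8 at the other. The drawn double bonds are C5-C7 and C8-C9, and a single bond, C9-C7, joins them. The product `N[C@@H:5]1[C@@H:8](O)[CH:9]=[CH:7]1` is a ring of four atoms in which C5 still carries the amino group and C8 the hydroxy group. To get there, the two chain ends must be joined: C8-C5 forms. C8-C9 drops to a single bond, C5-C7 drops to a single bond, and C9-C7 rises to a double bond. The reacting atoms themselves make up the ring of four atoms at the transition state.

What would one expect from the structures alone? A forecaster reasoned that the small ring should lie above the open chain in energy. It reasoned that the amino and hydroxy groups would stabilize the open chain by donating into it, and that they would lose this on the saturated carbons of the ring. It thought that these groups would ease the closing motion itself, but that the unfavourable reaction energy would add back to the barrier. From the same reasoning it expected a late transition state, and it pictured the chain ends as having to come close to bonding distance. It also expected a single pericyclic event with no intermediate.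

Now walk along the path. Two conventions come at the start: the level is B3LYP-D3(BJ)/def2-SVP in the gas phase and the energies are given in electronic energy, unless something else is named; a barrier is counted from the minimum at the reactant end of the path, and bond orders are Wiberg bond orders in the IAO basis.

The thing to watch is the gap between the two chain ends. In the calculation, 25% into the stretch of the path in which the bonds change, the electronic energy at B3LYP-D3(BJ)/def2-SVP in the gas phase stands at 25.3 kcal/mol above the minimum at the reactant end of the path; C8-C5 is 2.40 Å long (bond order 0.17).

Next, look at the same pair of atoms at the top of the profile. There, 55% into that stretch the energy stands at 34.2 kcal/mol; C8-C5 is 2.10 Å long (bond order 0.50). This point is the saddle point itself: the transition state lies at 55% of the stretch of the path in which the bonds change.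

How high is the climb, then? The calculation gives a barrier of 34.2 kcal/mol in electronic energy above the minimum at the reactant end of the path at B3LYP-D3(BJ)/def2-SVP in the gas phase. On the same geometries, the second method gives a barrier of 33.2 kcal/mol in electronic energy above the minimum at the reactant end of the path at ωB97M-V/def2-TZVP//B3LYP-D3(BJ)/def2-SVP in the gas phase.

That leaves the three guesses. On the height: the blind forecast of 38.0 kcal/mol for the barrier in electronic energy above the minimum at the reactant end of the path at B3LYP-D3(BJ)/def2-SVP in the gas phase came out 3.8 kcal/mol too high. On the position of the saddle point: the blind forecast that the transition state would be late does not hold: judged by how far the bond changes have come, the transition state is central. On the shape of the path: the forecast that the path would run in one stage holds: the path runs in one stage.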